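In `C1CC([C:2]([CH:8]=[C:6]=[O:9])=[O:10])C1.CO[C:4]#[CH:3]>>CO[c:4]1[o:10][c:2](C2CCC2)[cH:8][c:6](=[O:9])[cH:3]1`, two bonds have to be made, O10-C4 and C6-C3. As drawn, from left to right, this step is a [4+2] cycloaddition of an alpha-oxoketene with an alkyne to a 4H-pyran-4-one. One reactant, `[O:9]=[C:6]=[CH:8][C:2](=[O:10])C1CCC1`, is the alpha-oxoketene: its ketene unit is C8, C6 and O9, with C6 as the central carbon, double-bonded to both C8 and O9, and C2 carries the ketone oxygen O10 and a cyclobutyl ring. The other reactant, `[CH:3]#[C:4]OC`, is the alkyne, with the triple bond C4-C3. The product, `CO[c:4]1[cH:3][c:6](=[O:9])[cH:8][c:2](C2CCC2)[o:10]1`, is one molecule built around a six-membered ring with one oxygen among its ring atoms. O10-C4 joins the ketone oxygen to the alkyne carbon that bears the methoxy group, and C6-C3 joins the central ketene carbon to the alkyne carbon that bears the hydrogen. The ring atoms O10, C2, C8 and C6 come from the alpha-oxoketene, and C4 and C3 come from the alkyne. No bond is lost between any two atoms as drawn. O10-C2 and C8-C6 each drop to a single bond, C2-C8 rises to a double bond, and the triple bond C4-C3 becomes a double bond. In the product, the cyclobutyl ring on C2 and the methoxy group on C4 both stand on ring carbons bonded to O10. The level is B3LYP-D3(BJ)/def2-SVP in the gas phase, for geometries and harmonic frequencies too; throughout this class two molecules become one; each reaction energy is the difference between the separate, relaxed molecules of the two sides: what the product side has, less what the reactant side has. The correction of this step is +5.9 kcal/mol: its reaction energy is -76.2 kcal/mol in electronic energy and -70.3 kcal/mol with zero-point energy. The correction is a change in zero-point energy, the energy that every vibration keeps even at absolute zero: two molecules end as one, so free motion has turned into further vibrations, and the product side holds more zero-point energy. Over 22,029 computed steps of every class in which two molecules become one (up to 28 non-hydrogen atoms), the median correction is +4.5 kcal/mol, four in five from +3.4 kcal/mol to +5.6 kcal/mol; a step of an unknown class can go by this: add 4.5 kcal/mol to its electronic reaction energy, give or take 1.1 kcal/mol. That margin comes from the classes counted, most of them cycloadditions, and holds less often outside them. The 277 steps counted for this class have their median correction at +5.6 kcal/mol, and four in five of the corrections lie between +5.1 kcal/mol and +6.2 kcal/mol; the step told here stands inside that range. To estimate the reaction energy with zero-point energy of a further step of this class, add 5.6 kcal/mol to its electronic reaction energy and allow 0.6 kcal/mol, as far as that range reaches from the median; neither margin says how accurate a reaction energy is at this level: each measures the spread of the correction. This step by the coarser rule: -71.7 kcal/mol, against -70.3 kcal/mol from the calculation, a gap of 1.4 kcal/mol, outside that rule's margin of 1.1 kcal/mol. With the class's median instead, -76.2 kcal/mol plus 5.6 kcal/mol makes -70.6 kcal/mol, 0.3 kcal/mol away from the computed -70.3 kcal/mol, inside the class's margin of 0.6 kcal/mol; of the two the class's rule lands nearer.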